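`COC(=O)[c:6]1[n:7][cH:1][cH:3][n:10][n:5]1.CC[C:9](C)=[CH2:2]`

Two new bonds, C6-C9 and C3-C2, have to form here, and you can read both off the reaction as drawn: `COC(=O)[c:6]1[n:7][cH:1][cH:3][n:10][n:5]1.CC[C:9](C)=[CH2:2]>>CC[C@@:9]1(C)[C@@:6]2(C(=O)OC)[N:7]=[CH:1][C@H:3]([N:10]=[N:5]2)[CH2:2]1`. As drawn, from left to right, this step is a Diels-Alder reaction of an azine with an alkene.

Which molecules are these? On the left you have a six-membered ring of three nitrogens and three carbons, with an ester group as its one substituent. Go round it and you meet C6, N7, C1, C3, N10 and N5, with N5 bonded back to C6. Where is the ester group? It is a methyl ester on C6, and C1 and C3 each carry one hydrogen. The second molecule is an open-chain alkene. C9 carries a methyl group and an ethyl group, and C2, at the other end of the double bond, is a methylene end.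

And what has to break? No atom leaves its partner in the drawing: the old bonds change their order. C9-C2 drops to a single bond. In the ring, C6-N5, C6-N7, N10-C3 and C1-C3 drop to single bonds, while N5-N10 and N7-C1 each rise to a double bond.

What do you have on the right? The product is one bridged bicyclic molecule. C6 and C3 are its bridgeheads, linked through N7 and C1, through N5 and N10, and through C9 and C2. C6 now has four neighbours: the ester carbon, N7, N5 and C9. C9 has the methyl group, the ethyl group, C6 and C2 around it.

One set of geometries, optimised at B3LYP-D3(BJ)/def2-SVP, serves both levels; reaction energies are differences between the separate, relaxed molecules of the two sides; the comparison is of electronic energies in the gas phase. At B3LYP-D3(BJ)/def2-SVP this step's reaction energy is -14.2 kcal/mol; at B3LYP-D3(BJ)/def2-TZVP it is -7.7 kcal/mol; that is a shift of +6.5 kcal/mol. Among the 586 steps counted for this class, the shift has its median at +6.0 kcal/mol; +5.1 kcal/mol to +7.5 kcal/mol holds eight of ten; this step, one of those counted, lies inside that span. For a further step of this class, the class's rule gives that step's reaction energy at B3LYP-D3(BJ)/def2-TZVP as the one at B3LYP-D3(BJ)/def2-SVP plus 6.0 kcal/mol, usually to within 1.5 kcal/mol, that span's farthest reach from its median; the margin is on the shift between the two levels alone, not on how accurate either level is. Applied to this step, the rule turns -14.2 kcal/mol into -8.2 kcal/mol (plus 6.0 kcal/mol); at B3LYP-D3(BJ)/def2-TZVP the calculation gives -7.7 kcal/mol; the difference, 0.5 kcal/mol, is inside the margin.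

How often such an estimate holds was counted on some computed cases of the class; for further cases it may hold less often.

This step's reaction energy is better taken from ωB97M-V/def2-TZVP, which on the same geometries gives -18.3 kcal/mol.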